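Which bonds have to be made and broken, and between which labelled atoms, in the step `Br[c:5]1o[cH:8][cH:3][cH:1]1.C1CC1[CH:4]=[O:9]>>Br[C@:5]12O[C@H:8]([CH:3]=[CH:1]1)[O:9][C@@H:4]2C1CC1`? The step drawn here, read from left to right, is a hetero-Diels-Alder reaction of a diene with a heterodienophile. C5-C4 forms and C8-O9 forms, and these two are the new bonds on the product side. C4-O9 drops to a single bond, C5-C1 drops to a single bond, C3-C8 drops to a single bond, and C1-C3 rises to a double bond. No pair of bonded atoms comes apart in this step.

Two molecules stand on the left. The diene is a furan: a five-membered ring of one oxygen and C5, C1, C3 and C8, with C5 and C8 as the two carbons bonded to that oxygen. C5 carries bromine and C8 carries hydrogen. The heterodienophile is cyclopropanecarbaldehyde, whose C4 carries hydrogen and a cyclopropyl group and whose O9 is the carbonyl oxygen. One bicyclic molecule stands on the right. Its six-membered ring runs through C5, C1, C3, C8, O9 and C4, and the furan oxygen bridges C5 and C8 across that ring. C5 bears bromine, the bridging oxygen, C1 and C4; C8 bears hydrogen, the bridging oxygen, C3 and O9. Three stereocentres are drawn in the product, at C5, C8 and C4.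

Both levels are run on one set of geometries, from B3LYP-D3(BJ)/def2-SVP; a reaction energy is the difference between the separate, relaxed molecules of the two sides; electronic energies in the gas phase are used throughout. For this step the calculation gives a reaction energy of 6.9 kcal/mol at B3LYP-D3(BJ)/def2-SVP and of 10.5 kcal/mol at B3LYP-D3(BJ)/def2-TZVP, a shift of +3.6 kcal/mol. Among the 648 steps counted for this class, the median shift is +6.6 kcal/mol and eight of ten fall between +4.2 kcal/mol and +7.8 kcal/mol; this step, one of those counted, lies under that span. With a further step of this class in hand, the reaction energy at B3LYP-D3(BJ)/def2-TZVP is estimated as the one at B3LYP-D3(BJ)/def2-SVP plus 6.6 kcal/mol, allowing 2.4 kcal/mol, as far as that span reaches from the median; what the margin covers is the shift's spread among the counted steps, not the error of either level. Worked on this step, 6.9 kcal/mol plus 6.6 kcal/mol makes 13.5 kcal/mol, where B3LYP-D3(BJ)/def2-TZVP gives 10.5 kcal/mol; the two values lie 3.0 kcal/mol apart, outside the margin. B3LYP-D3(BJ)/def2-TZVP puts this step's reaction energy too high: on the same geometries ωB97M-V/def2-TZVP gives +1.6 kcal/mol.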